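How high is the barrier for `C[Si](C)(C)[N:6]=[N+:4]=[N-:5].c1coc(C[C:7]#[CH:8])n1>>C[Si](C)(C)[n:6]1[n:4][n:5][cH:8][c:7]1Cc1ncco1`, and what does its transition state look like?

The forecaster's first thought on seeing these structures was that this step would be thermally demanding. As drawn, from left to right, this step is a 1,3-dipolar cycloaddition of an azide to an alkyne. Partner A is `C[Si](C)(C)[N:6]=[N+:4]=[N-:5]`, which bears N4, N5 and N6, and partner B is `[CH:8]#[C:7]Cc1ncco1`, which bears C7 and C8.

Look at what is attached where. Partner A carries a trimethylsilyl group on N6, and N5 is its terminal nitrogen. Partner B has a methylene group between C7 and the oxazole ring, and C8 is the terminal carbon of the triple bond. Two new bonds form, N6-C7 and N5-C8, and they close a five-membered ring in the product.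

Now let us follow the forecaster's reasoning, one point at a time. The forecaster reasoned that neither partner carried a strongly polarizing group. It reasoned that the methylene group would insulate the oxazole ring from the triple bond. The silyl group on N6 was thought to lower the reactivity of that substituted nitrogen end. The forecaster argued that locking two molecules into a cyclic array would add an entropic cost to the electronic barrier. The forecaster inferred a barrier in free energy above the complex of the two partners from these points.

Then the forecaster reasoned about the two forming bonds. It thought that the two more substituted ends would meet at N6-C7. It mistakenly thought that N5 would have the greater nucleophilic character, which in an azide belongs to the substituted nitrogen, here N6. The forecaster expected N5-C8 to be clearly more developed at the transition state and N6-C7 to be noticeably longer, and it guessed a length for each. The forecaster pictured both forming bonds still well beyond their final lengths, with both partners beginning to bend. It concluded that the transition state would be central, neither early nor late.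

Let us now open the calculation. We will begin with the geometry, go on to the bond orders, and finish with the energies that you asked about.

At the saddle point the reacting atoms form a ring of five atoms, and the calculation finds a single imaginary frequency of 476i cm-1. The motion of that mode divides up like this: of the stretching of the two forming bonds in the imaginary mode, N6-C7 makes up 38%, and of the stretching of the two forming bonds in the imaginary mode, N5-C8 makes up 62%.

Take the forming bonds one at a time. The optimised structure has N6-C7 measuring 2.20 Å at the transition state. The forecast of 2.32 Å for N6-C7 was 0.12 Å too long, which counts as a hit. The second forming bond appears with N5-C8 measuring 2.08 Å. The forecast of 2.12 Å for N5-C8 was 0.04 Å too long, which counts as a hit. For scale, the finished ring has N6-C7 measuring 1.37 Å at the product end of the path and N5-C8 measuring 1.36 Å.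

Lengths alone leave open how far the electrons have moved, and for that we need bond orders. Charges are IAO charges and bond orders are Wiberg bond orders in the IAO basis, at B3LYP-D3(BJ)/def2-SVP. The two forming bonds have a bond order of 0.29 for N6-C7 at the transition state and a bond order of 0.35 for N5-C8. The bonds of the two starting chains show a bond order of 1.50 for N6-N4, a bond order of 2.07 for N4-N5 and a bond order of 2.51 for C7-C8. Measured against the full change from one end of the path to the other, N6-C7 stands at 23% of its change in bond order, and N5-C8 stands at 26% of its change in bond order. On average the two forming bonds stand at 25% of their change in bond order.

So where on the path does the saddle point stand? The blind forecast that the transition state would be central does not hold: this is an early transition state. Along the path the bonds change in one stage.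

We can now come to the energies, and here we should agree on terms. The setting, unless another is named: free energy (low modes after Grimme, 1 M), ωB97M-V/def2-TZVP//B3LYP-D3(BJ)/def2-SVP, the gas phase, with a barrier measured from the complex of the two partners.

Begin with what it costs to bring each partner into its shape at the saddle point. The electronic distortion energy of partner B at B3LYP-D3(BJ)/def2-SVP in the gas phase, 10.1 kcal/mol, is smaller than that of partner A, 21.3 kcal/mol. Against that cost stands an electronic interaction energy of -18.9 kcal/mol between the two distorted partners at the transition state at B3LYP-D3(BJ)/def2-SVP in the gas phase.

Over the whole step, the calculation gives a -56.8 kcal/mol reaction energy at ωB97M-V/def2-TZVP//B3LYP-D3(BJ)/def2-SVP in the gas phase, in free energy (low modes after Grimme, 1 M), between the minima at the two ends of the path.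

That leaves the number you asked for at the start, the climb from the complex of the two partners. On the geometries optimised at B3LYP-D3(BJ)/def2-SVP, the saddle point's and those of the minima on both sides, the barrier in free energy (low modes after Grimme, 1 M) above the complex of the two partners in the gas phase comes to 23.5 kcal/mol at B3LYP-D3(BJ)/def2-SVP, 25.9 kcal/mol at B3LYP-D3(BJ)/def2-TZVP, 27.9 kcal/mol at M06-2X/6-311+G(d,p), 22.8 kcal/mol at PBE0-D3(BJ)/def2-SVP and 27.5 kcal/mol at ωB97M-V/def2-TZVP. The blind forecast of 28.0 kcal/mol for the barrier in free energy (low modes after Grimme, 1 M) above the complex of the two partners at ωB97M-V/def2-TZVP//B3LYP-D3(BJ)/def2-SVP in the gas phase was 0.5 kcal/mol too high, which counts as a hit.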